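`C/[N:3]=[CH:1]/[C:5]1=[C:4]([CH3:2])CCCC1`

Look first at what sits where. You have a six-membered carbon ring with one double bond in it. That double bond joins C4 and C5. C4 bears a methyl group whose carbon is C2, and one hydrogen of that group is named H2. C5 bears the imine carbon C1, and C1 is double-bonded to N3, which carries a methyl group of its own. Where does H2 go? Here is the step as drawn: `C/[N:3]=[CH:1]/[C:5]1=[C:4]([CH3:2])CCCC1>>C[NH:3]/[CH:1]=[C:5]1/CCCC[C:4]1=[CH2:2]`.

As drawn, from left to right, this step is a [1,5] sigmatropic shift of hydrogen from a methyl group, cis to the imine carbon and facing the lone pair of nitrogen, to the nitrogen of a 1-azadiene, giving a dienamine.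

Now read off what must change. H2-C2 breaks and H2-N3 forms. C2-C4 rises to a double bond and C5-C1 rises to a double bond, while C4-C5 drops to a single bond and C1-N3 drops to a single bond.

What about the energy of the two ends? The forecaster reasoned that a fully substituted ring alkene would give way to a much less substituted exocyclic methylene. It argued that going from an imine to an enamine would normally be uphill. The extended conjugation of the product should win part of that back. The forecaster concluded that the step would be uphill.

And the barrier? The forecaster pictured a hydrogen that would have to bridge two atoms far apart. A nitrogen terminus and the rigid arrangement enforced by the ring should ease that somewhat.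

Before you read any number, take the convention: unless something else is named, barriers are counted from the reactant at its lowest located minimum and given in electronic energy, in the gas phase, at ωB97M-V/def2-TZVP//B3LYP-D3(BJ)/def2-SVP.

How high is the saddle point, then? The calculation gives a 33.8 kcal/mol barrier above the reactant at its lowest located minimum, in electronic energy at ωB97M-V/def2-TZVP//B3LYP-D3(BJ)/def2-SVP in the gas phase. The blind forecast of 33.0 kcal/mol for the barrier in electronic energy above the reactant at its lowest located minimum at ωB97M-V/def2-TZVP//B3LYP-D3(BJ)/def2-SVP in the gas phase came out 0.8 kcal/mol too low, which counts as a hit.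

What happens when you change the kind of energy? Zero-point energy is the vibrational energy that a molecule keeps even at absolute zero. With that term included, you reach a 31.0 kcal/mol barrier above the reactant at its lowest located minimum, in electronic energy with zero-point energy at ωB97M-V/def2-TZVP//B3LYP-D3(BJ)/def2-SVP in the gas phase. Enthalpy comes next, and there you find a 30.4 kcal/mol barrier above the reactant at its lowest located minimum, in enthalpy at ωB97M-V/def2-TZVP//B3LYP-D3(BJ)/def2-SVP in the gas phase. What about free energy? Here you have a 31.5 kcal/mol barrier above the reactant at its lowest located minimum, in free energy (harmonic, 1 atm) at ωB97M-V/def2-TZVP//B3LYP-D3(BJ)/def2-SVP in the gas phase. Treat the low modes differently and you have a 31.7 kcal/mol barrier above the reactant at its lowest located minimum, in free energy (low modes after Grimme, 1 atm) at ωB97M-V/def2-TZVP//B3LYP-D3(BJ)/def2-SVP in the gas phase. Now change the standard state, and you find a 31.5 kcal/mol barrier above the reactant at its lowest located minimum, in free energy (harmonic, 1 M) at ωB97M-V/def2-TZVP//B3LYP-D3(BJ)/def2-SVP in the gas phase. The version with the low modes treated stands at a 31.7 kcal/mol barrier above the reactant at its lowest located minimum, in free energy (low modes after Grimme, 1 M) at ωB97M-V/def2-TZVP//B3LYP-D3(BJ)/def2-SVP in the gas phase.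

Where does the step lead? The path shows a reaction energy that comes to 3.5 kcal/mol between the minima at the two ends of the path, in electronic energy at B3LYP-D3(BJ)/def2-SVP in the gas phase. The path also shows a reaction energy that comes to 3.9 kcal/mol between the minima at the two ends of the path, in electronic energy at ωB97M-V/def2-TZVP//B3LYP-D3(BJ)/def2-SVP in the gas phase. The step has a reaction energy that comes to 6.7 kcal/mol between the reactant and the product, each at its lowest located minimum, in electronic energy at ωB97M-V/def2-TZVP//B3LYP-D3(BJ)/def2-SVP in the gas phase. The blind forecast of 6.0 kcal/mol for the reaction energy in electronic energy between the reactant and the product, each at its lowest located minimum at ωB97M-V/def2-TZVP//B3LYP-D3(BJ)/def2-SVP in the gas phase came out 0.7 kcal/mol too low, which counts as a hit.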